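Look at the reaction as drawn: `COC(=O)C[N:4]=[N+:1]=[N-:2].COC(=O)O[CH:3]=[CH2:9]>>COC(=O)C[N:4]1[N:1]=[N:2][CH2:9][C@H:3]1OC(=O)OC`. What sits on the reacting atoms? On the azide, N4 carries a methylene group, and that methylene bears a methyl ester; N1 stands in the middle of the chain, and N2 at its open end carries nothing. On the alkene, C3 carries the oxygen of a methyl carbonate, while C9 is a bare methylene end.

Which bonds must form? N4-C3 forms and N2-C9 forms. Read the drawing and you also see that N4-N1 drops to a single bond and C3-C9 drops to a single bond. The product `COC(=O)C[N:4]1[N:1]=[N:2][CH2:9][C@H:3]1OC(=O)OC` is a ring of five atoms, with the carbonate on C3 and the ester-bearing methylene on N4. As drawn, from left to right, this step is a 1,3-dipolar cycloaddition of an azide to an alkene.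

What would you make of this from the structures alone? The forecaster reasoned that the carbonate oxygen would be a weak donor, because its lone pair would be shared with the carbonyl. The ester on the azide should act mostly inductively and its effect should be small. The forecaster concluded that the alkene would stay only lightly activated and that the addition would still face a real climb. For the overall energy, one would expect the loss of two pi bonds and the gain of two new single bonds to release energy. The forecaster thought that the new ring would give some of that back.

How high is the climb, then? Energies are given in electronic energy at ωB97M-V/def2-TZVP//B3LYP-D3(BJ)/def2-SVP in the gas phase and a barrier is counted from the separated molecules, unless something else is named. The calculation gives a barrier of 15.7 kcal/mol above the separated molecules, in electronic energy at ωB97M-V/def2-TZVP//B3LYP-D3(BJ)/def2-SVP in the gas phase. The blind forecast of 23.0 kcal/mol for the barrier in electronic energy above the separated molecules at ωB97M-V/def2-TZVP//B3LYP-D3(BJ)/def2-SVP in the gas phase turned out 7.3 kcal/mol too high.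

What happens if you keep the structures and change the method? Keeping the structures of the saddle point and of the minima on both sides as B3LYP-D3(BJ)/def2-SVP gave them, the barrier in electronic energy above the separated molecules in the gas phase is 7.5 kcal/mol at B3LYP-D3(BJ)/def2-SVP, 14.0 kcal/mol at B3LYP-D3(BJ)/def2-TZVP, 14.0 kcal/mol at M06-2X/6-311+G(d,p) and 15.7 kcal/mol at ωB97M-V/def2-TZVP. You can also read two of those values as shifts. Going from B3LYP-D3(BJ)/def2-SVP to B3LYP-D3(BJ)/def2-TZVP//B3LYP-D3(BJ)/def2-SVP, in electronic energy in the gas phase, raises the barrier, counted from the separated molecules, by 6.5 kcal/mol. Going from B3LYP-D3(BJ)/def2-SVP to M06-2X/6-311+G(d,p)//B3LYP-D3(BJ)/def2-SVP, in electronic energy in the gas phase, raises the barrier, counted from the separated molecules, by 6.5 kcal/mol.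

Now put a continuum around the molecules, with two models for each of two solvents. At B3LYP-D3(BJ)/def2-SVP, in electronic energy, a conductor-like polarizable continuum model of acetonitrile in place of the gas phase raises the barrier, counted from the separated molecules, by 3.4 kcal/mol. With the second model of that solvent, at B3LYP-D3(BJ)/def2-SVP, in electronic energy, the SMD (solvation model based on density) continuum model of acetonitrile in place of the gas phase raises the barrier, counted from the separated molecules, by 1.4 kcal/mol. Turn to the other solvent: at B3LYP-D3(BJ)/def2-SVP, in electronic energy, a conductor-like polarizable continuum model of toluene in place of the gas phase raises the barrier, counted from the separated molecules, by 1.9 kcal/mol. Its second model completes the set: at B3LYP-D3(BJ)/def2-SVP, in electronic energy, the SMD (solvation model based on density) continuum model of toluene in place of the gas phase moves the barrier, counted from the separated molecules, by 0.1 kcal/mol: the two values count as about the same.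

Where does the step lead? This step has a reaction energy that comes to -29.8 kcal/mol between the minima at the two ends of the path, in electronic energy at ωB97M-V/def2-TZVP//B3LYP-D3(BJ)/def2-SVP in the gas phase. The same step has a reaction energy that comes to -24.0 kcal/mol between the minima at the two ends of the path, in electronic energy at B3LYP-D3(BJ)/def2-SVP in the gas phase. It also has a reaction energy that comes to -37.4 kcal/mol between the separate, relaxed molecules of the two sides, in electronic energy at ωB97M-V/def2-TZVP//B3LYP-D3(BJ)/def2-SVP in the gas phase. The blind forecast of -26.0 kcal/mol for the reaction energy in electronic energy between the separate, relaxed molecules of the two sides at ωB97M-V/def2-TZVP//B3LYP-D3(BJ)/def2-SVP in the gas phase turned out 11.4 kcal/mol too high.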